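`[H]/[N:1]=[C:2](\O)[C:4](=C)[C:3]#N`

N1-C3 has to be made and C4-C3 has to be broken in `[H]/[N:1]=[C:2](\O)[C:4](=C)[C:3]#N>>C=[C:4]=[C:2](O)[NH:1][C:3]#N`. A class means here the same pattern of bonds that form, break or change their order, between the same elements; its members are steps of two public data sets, computed anew.

What is the reactant? It is an open chain built around C2. C2 bears a hydroxyl group, is double-bonded to N1 and is singly bonded to C4. N1 carries one hydrogen and has no other neighbour beyond C2. C4 has three neighbours: C2, the carbon of a methylene end, joined by a double bond, and C3. The drawn molecule has no ring and no formal charge.

What is C3? It is the carbon of the cyano group, triple-bonded to a nitrogen of its own. That nitrogen is a separate atom from N1, and the triple bond stands on both sides of the reaction.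

Where does the cyano group go? It leaves C4 and ends on N1. These two atoms flank C2 and share no bond in the reactant.

What else has to change? C2-N1 drops to a single bond, and C2-C4 rises to a double bond. The hydroxyl group stays on C2, the hydrogen stays on N1 and the methylene end stays on C4. No bond to hydrogen or to oxygen changes.

What shape do the reacting atoms take at the saddle point? N1, C2, C4 and C3 form a ring of four atoms there.

What is new in the product, `C=[C:4]=[C:2](O)[NH:1][C:3]#N`? C4 now stands between two double bonds, one to C2 and one to the methylene carbon, and N1 now bears the cyano group.

Electronic energies in the gas phase, barriers from the minimum at the reactant end of the path; both levels on geometries from B3LYP-D3(BJ)/def2-SVP. From M06-2X/def2-TZVP to ωB97M-V/def2-TZVP this step's barrier goes from 79.9 kcal/mol to 79.7 kcal/mol: by -0.2 kcal/mol. The 282 steps of its class computed alike show -0.1 kcal/mol in the median for that change, eight of ten between -0.8 kcal/mol and +1.0 kcal/mol: this step lies inside that span. The class's median move, -0.1 kcal/mol, is small: what counts on a next step of this class computed alike is the allowance: the barrier at M06-2X/def2-TZVP with the median added came within 1.1 kcal/mol of the barrier at ωB97M-V/def2-TZVP in eight of ten or more of these steps. For this step too the sum came within the allowance: 79.8 kcal/mol, 0.1 kcal/mol from its barrier at ωB97M-V/def2-TZVP; without the median added the miss is 0.2 kcal/mol; this step is one of the 282 steps counted.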